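What has to happen in `COC(=O)O[C:7]1=[C:9](C)[C@H:5]2CC[C@@H:6]1[C:3]2=[O:2]>>COC(=O)O[C:7]1=[CH:6]CC[CH:5]=[C:9]1C.[C-:3]#[O+:2]`, and how high is the barrier?

Start with the bonds that have to break: C5-C3 and C6-C3. Both tie the carbonyl carbon C3 to the skeleton, and no bond forms between atoms that were apart in the reactant.

Now read the reactant, `COC(=O)O[C:7]1=[C:9](C)[C@H:5]2CC[C@@H:6]1[C:3]2=[O:2]`. Its six-membered ring runs from C7 to C9 to C5, through two methylene carbons to C6, and back to C7. The ring's one double bond joins C7 and C9. C3 spans the ring from C5 to C6 as a one-carbon bridge and carries O2 as a ketone oxygen. C7 bears the carbonate group through an oxygen atom, and C9 bears a methyl group.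

Take C3 away, and C5 and C6 each have an open valence. The ring makes up for this with the electrons it already has. C5-C9 rises to a double bond. C7-C6 rises to a double bond. C9-C7 drops to a single bond. The result is the diene `COC(=O)O[C:7]1=[CH:6]CC[CH:5]=[C:9]1C`, a six-membered ring that still holds the carbonate group on C7 and the methyl group on C9. The two methylene carbons take part in none of these bond changes. C3 departs with O2 as `[C-:3]#[O+:2]`, where the pair is drawn with a triple bond and with a formal charge on each atom.

How high is the pass that leads to these products?

No structure was relaxed in a solvent: each number there rests on single points at the gas-phase geometries and is set against the gas phase; energies are electronic, at B3LYP-D3(BJ)/def2-SVP, the barrier counted from the minimum at the reactant end of the path; 0.5 kcal/mol or less counts as about the same. For the departure of C3 and O2, the calculation finds a barrier of 35.6 kcal/mol in the gas phase. For acetonitrile, the conductor-like model raises the barrier by 1.3 kcal/mol; SMD raises it by 2.3 kcal/mol. For toluene, the conductor-like model raises the barrier by 0.7 kcal/mol; SMD raises it by 1.7 kcal/mol. In the conductor-like model the barrier comes out 0.6 kcal/mol higher in acetonitrile than in toluene. By charge is meant the IAO charge. The labelled atoms are the carbonyl carbon C3 and its oxygen O2, the bridgeheads C5 and C6, and the ring carbons C7 and C9, and at them C5-C3 and C6-C3 break, C5-C9 and C7-C6 rise to double bonds, C9-C7 drops to a single bond, and C3-O2 passes from a double bond as drawn to a triple bond as drawn. At the transition state the labelled atoms bear 0.39 e less charge, signs aside, than at the reactant end of the path. In every 100 steps computed alike whose labelled atoms bear over 0.10 e less charge, signs aside, at the transition state, acetonitrile in the conductor-like model lowers the barrier in 31, raises it in 34 and leaves it about the same in 35: this step belongs to the 34 with the higher barrier; in SMD acetonitrile raises this step's barrier.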